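`[CH2:9]=[N+:5]=[N-:4].CC(C)/[CH:3]=[CH:7]/[N+](=O)[O-]`

Notes to self on the diazomethane plus nitroalkene step. Start with what sits where. On one side is diazomethane: a bare methylene carbon C9 bonded to the central nitrogen N5, and N5 bonded to the terminal nitrogen N4. C9 carries two hydrogens and no other group. N5 has the formal plus charge, N4 the formal minus. On the other side is an alkene with two different ends: C3 carries an isopropyl group and one hydrogen, C7 carries a nitro group and one hydrogen, and the two groups are drawn trans across C3-C7.

Written out with labels, the reaction is `[CH2:9]=[N+:5]=[N-:4].CC(C)/[CH:3]=[CH:7]/[N+](=O)[O-]>>CC(C)[C@@H:3]1[CH2:9][N:5]=[N:4][C@H:7]1[N+](=O)[O-]`.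

Which end goes to which carbon? The drawing answers that. C9 ends up bonded to C3, the carbon with the isopropyl group, and N4 ends up bonded to C7, the carbon with the nitro group. Walk around the product ring: C3, C9, N5, N4, C7, back to C3. That makes five atoms, a pyrazoline ring with a nitrogen-nitrogen double bond. The formal charges on N5 and N4 are gone in the product, and C3 and C7 are drawn as stereocentres. Nothing leaves: every atom of both reactants is in the product. The nitro group and the isopropyl group carry no labels, and the bonds inside them stay as drawn.

Now the bookkeeping. Two new bonds form, C9-C3 and N4-C7. C9-N5 drops to a single bond, and C3-C7 drops to a single bond. The nitrogen-nitrogen link is drawn double on both sides of the arrow.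

No structure was relaxed in a solvent: each number there rests on single points at the gas-phase geometries and is set against the gas phase; energies are electronic, at B3LYP-D3(BJ)/def2-SVP, the barrier counted from the complex of the two partners; 0.5 kcal/mol or less counts as about the same.

For this step the calculation finds a barrier of 12.9 kcal/mol in the gas phase.

The saddle point in question has a ring of five reacting atoms: C9, N5, N4, C7 and C3.

With the conductor-like model, acetonitrile lowers the barrier by 3.6 kcal/mol; toluene lowers it by 1.7 kcal/mol.

With SMD, acetonitrile lowers the barrier by 3.6 kcal/mol; toluene lowers it by 1.6 kcal/mol.

The conductor-like model and SMD lie within 0.5 kcal/mol of each other in the barrier, for each solvent.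

Charges are IAO charges.

The labelled atoms are C9, N5 and N4 of the diazo unit and the alkene carbons C3 and C7; C9-C3 and N4-C7 form at them, and C9-N5 and C3-C7 drop to single bonds.

At the transition state the labelled atoms bear 0.25 e less charge, signs aside, than at the reactant end of the path.

Take 100 steps computed alike whose labelled atoms bear over 0.10 e less charge, signs aside, at the transition state: acetonitrile in the conductor-like model lowers the barrier in 31 of them, leaves it about the same in 35 and raises it in 34; this step is among the 31 with the lower barrier; in SMD acetonitrile lowers this step's barrier.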